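The bonds to name in `c1cc([C@H:5]2[CH:1]=[CH:4][CH2:7][N:6]=[N:3]2)co1>>c1cc(/[CH:5]=[CH:1]/[CH:4]=[CH2:7])co1.[N:3]#[N:6]` are C5-N3 and C7-N6, and these two break. The step drawn here, read from left to right, is a retro-Diels-Alder loss of dinitrogen from a 3,6-dihydropyridazine to a diene.

The reactant is a single six-membered ring, closed through C5, C1, C4, C7, N6 and N3, with a carbon-carbon double bond between C1 and C4 and a nitrogen-nitrogen double bond between N6 and N3. C5 and C7 are the two ring carbons bonded to nitrogen. C5 carries a hydrogen and a furyl group, and it is the stereocentre of the reactant. C7 is a methylene carbon with two hydrogens. The product side holds two separate molecules. One is dinitrogen, made of N3 and N6, in which N6-N3 rises to a triple bond. The other is an open carbon chain, C5, C1, C4 and C7, with the furyl group at C5 and a methylene end at C7. No pair of atoms that stands apart in the reactant is bonded on the product side. C5-C1 and C4-C7 rise to double bonds, and C1-C4 drops to a single bond. The C5-C1 double bond is drawn trans, and C5 is no longer a stereocentre.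

The two levels differ in how the energy is computed, not in the structures: the geometries are those of B3LYP-D3(BJ)/def2-SVP; a reaction energy is the difference between the separate, relaxed molecules of the two sides; the energies are electronic, in the gas phase. This step's reaction energy is -45.2 kcal/mol at B3LYP/def2-SVP and -39.1 kcal/mol at B3LYP-D3(BJ)/def2-SVP; that is a shift of +6.1 kcal/mol. In this class, with 345 steps counted, the shift has its median at +3.9 kcal/mol; +3.3 kcal/mol to +5.6 kcal/mol holds eight of ten; among those counted, this step lies over that span. With a further step of this class in hand, its reaction energy at B3LYP/def2-SVP plus 3.9 kcal/mol stands for the one at B3LYP-D3(BJ)/def2-SVP; 1.7 kcal/mol is the margin (how far that span reaches from its median); that margin is on the change of level alone. This step by the rule: -45.2 kcal/mol plus 3.9 kcal/mol comes to -41.3 kcal/mol; the calculation at B3LYP-D3(BJ)/def2-SVP has -39.1 kcal/mol, 2.2 kcal/mol away, outside the margin.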